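Question: how high is the barrier when the two molecules below join into a ring, and how far does that number differ from level to level?

The reaction as drawn is `C/[CH:6]=[CH:8]/N.C/[N:7]=[CH:5]/N>>C[N:7]1[CH:5](N)[CH:6](C)[CH:8]1N`. In the first molecule the double bond runs between C6 and C8: C6 carries a methyl group and C8 an amino group. In the second the double bond runs between N7 and C5: N7 carries a methyl group and C5 an amino group. Each reacting atom therefore bears one substituent, and all four substituents stay in place on the way to the product. Two bonds form, C5-C6 and N7-C8. C8-C6 drops to a single bond, and C5-N7 drops to a single bond. The product holds a ring of four atoms, with amino groups on C5 and C8.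

The saddle point has the reacting atoms in a ring of four atoms. It was optimised at B3LYP-D3(BJ)/def2-SVP, as were the minima on both sides, and every other level is a single point on those geometries. How high is this saddle point, what does the dispersion term contribute, and what happens to the number with another functional and basis set?

The level is B3LYP-D3(BJ)/def2-SVP in the gas phase and the energies are given in electronic energy, unless something else is named; a barrier is counted from the separated molecules. The calculation arrives at a 48.8 kcal/mol barrier in electronic energy above the separated molecules at B3LYP-D3(BJ)/def2-SVP in the gas phase. The dispersion term is absent from the next level, which gives a 56.9 kcal/mol barrier in electronic energy above the separated molecules at B3LYP/def2-SVP//B3LYP-D3(BJ)/def2-SVP in the gas phase. At B3LYP-D3(BJ)/def2-SVP, in electronic energy, the D3(BJ) dispersion term lowers the barrier, counted from the separated molecules, by 8.0 kcal/mol. The remaining level differs in both functional and basis set, and its single point comes to a 50.3 kcal/mol barrier in electronic energy above the separated molecules at ωB97M-V/def2-TZVP//B3LYP-D3(BJ)/def2-SVP in the gas phase. Going from B3LYP-D3(BJ)/def2-SVP to ωB97M-V/def2-TZVP//B3LYP-D3(BJ)/def2-SVP, in electronic energy in the gas phase, raises the barrier, counted from the separated molecules, by 1.5 kcal/mol.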